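On seeing `COC(=O)[C:4]#[N+:5][N-:9]C.COC(=O)C[C:8]#[C:6]C>>COC(=O)C[c:8]1[n:9](C)[n:5][c:4](C(=O)OC)[c:6]1C` the forecaster thought that a ring would close with a large release of energy. As drawn, from left to right, this step is a 1,3-dipolar cycloaddition of a nitrile imine to an alkyne. Partner A is `C[N-:9][N+:5]#[C:4]C(=O)OC`, which bears C4, N5 and N9, and partner B is `C[C:6]#[C:8]CC(=O)OC`, which bears C6 and C8.

Reading the drawing, C4 carries an ester group and N9 a methyl group. On the alkyne, C6 carries a methyl group and C8 a methylene end bearing a second ester group. C4-C6 and N9-C8 are the two new bonds, and the ring of the product has five atoms: C8, N9, N5, C4 and C6.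

The forecaster reasoned that a strong driving force would push the transition state toward the reactants, so it expected an early saddle point. It also expected both contacts to stay long compared with finished bonds. The forecaster judged that the ester group on C4 would make the carbon end of the dipole the more electrophilic, harder-bonding terminus. The methyl group on N9 was thought to make that nitrogen a softer partner that would bond later. The alkyne was expected to be roughly even electronically. The forecaster concluded that C4-C6 would be the shorter contact at the transition state and N9-C8 the longer one. For the barrier, the forecaster pictured a reactive dipole that should meet the alkyne with a modest electronic climb. The forecaster argued that the loss of translational and rotational entropy on joining two molecules would add a large free energy penalty. It reasoned that an alkyne with a substituent on each carbon would add a further cost compared with a terminal alkyne.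

Now to the calculation, which locates the saddle point with a single imaginary frequency of 343i cm-1. Along the path the bonds change in one stage. C4-C6 makes up 72% of the stretching of the two forming bonds in the imaginary mode; N9-C8 makes up 28% of the stretching of the two forming bonds in the imaginary mode.

How long are the two new contacts at the saddle point? The optimised structure has C4-C6 at 2.29 Å at the transition state, and the forecast of 2.20 Å for C4-C6 was 0.09 Å too short, which counts as a hit. The second contact stands at N9-C8 at 2.48 Å; the forecast of 2.52 Å for N9-C8 was 0.04 Å too long, which counts as a hit. The finished ring has C4-C6 at 1.43 Å at the product end of the path and N9-C8 at 1.37 Å.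

Next, a word on the yardstick: bond orders are Wiberg bond orders in the IAO basis and charges are IAO charges, at B3LYP-D3(BJ)/def2-SVP. How far have the bonds come by the saddle point? The bond order of C4-C6 at the transition state, 0.24, is larger than that of N9-C8, 0.16. The bonds inside the partners show an N5-N9 bond order of 1.54 at the transition state, a C4-N5 bond order of 1.96 and a C6-C8 bond order of 2.55. C4-C6 stands at 19% of its change in bond order, and N9-C8 stands at 13% of its change in bond order. The two forming bonds have made 16% of their change in bond order on average, with a synchronicity of 0.83 at the transition state. As to where the saddle point stands on the path, the blind forecast that the transition state would be early holds: the saddle point is early.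

The orbitals of the separate molecules come next. Partner A has the HOMO of partner A at -6.5 eV at B3LYP-D3(BJ)/def2-SVP and the LUMO of partner A at -1.3 eV at B3LYP-D3(BJ)/def2-SVP. Partner B has the HOMO of partner B at -6.9 eV at B3LYP-D3(BJ)/def2-SVP and the LUMO of partner B at 0.2 eV at B3LYP-D3(BJ)/def2-SVP. Across the pair, the gap from the HOMO of partner A to the LUMO of partner B at B3LYP-D3(BJ)/def2-SVP, 6.7 eV, is larger than the gap from the HOMO of partner B to the LUMO of partner A at B3LYP-D3(BJ)/def2-SVP, 5.6 eV.

What does the step cost in energy? Before any figure, the ground rules: unless something else is named, barriers are counted from the separated molecules and given in free energy (harmonic, 1 M), in the gas phase, at B3LYP-D3(BJ)/def2-TZVP//B3LYP-D3(BJ)/def2-SVP. Bending the two partners into their saddle-point shapes has a price, and the electronic distortion energy of partner A at B3LYP-D3(BJ)/def2-SVP in the gas phase, 12.7 kcal/mol, is larger than that of partner B, 8.2 kcal/mol. Once bent, the pair meets with an electronic interaction energy of -18.4 kcal/mol between the two distorted partners at the transition state at B3LYP-D3(BJ)/def2-SVP in the gas phase. Over the whole step the calculation arrives at a reaction energy that comes to -84.8 kcal/mol in free energy (harmonic, 1 M) between the separate, relaxed molecules of the two sides at B3LYP-D3(BJ)/def2-TZVP//B3LYP-D3(BJ)/def2-SVP in the gas phase.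

For the climb itself, the two molecules face a barrier that comes to 2.4 kcal/mol in electronic energy above the separated molecules at B3LYP-D3(BJ)/def2-SVP in the gas phase. Two continuum models then give the effect of a surrounding medium. At B3LYP-D3(BJ)/def2-SVP, in electronic energy, the SMD (solvation model based on density) continuum model of toluene in place of the gas phase raises the barrier, counted from the separated molecules, by 2.7 kcal/mol. At B3LYP-D3(BJ)/def2-SVP, in electronic energy, the SMD (solvation model based on density) continuum model of acetonitrile in place of the gas phase raises the barrier, counted from the separated molecules, by 4.4 kcal/mol. Back in the gas phase, the barrier in free energy (harmonic, 1 M) above the separated molecules in the gas phase, always with the saddle point and the minima on both sides as optimised at B3LYP-D3(BJ)/def2-SVP, comes to 16.8 kcal/mol at B3LYP-D3(BJ)/def2-SVP, 15.6 kcal/mol at B3LYP-D3(BJ)/6-31G(d), 21.7 kcal/mol at M06-2X/6-311+G(d,p), 20.9 kcal/mol at PBE0-D3(BJ)/def2-TZVP and 21.0 kcal/mol at B3LYP-D3(BJ)/def2-TZVP. The blind forecast of 24.0 kcal/mol for the barrier in free energy (harmonic, 1 M) above the separated molecules at B3LYP-D3(BJ)/def2-TZVP//B3LYP-D3(BJ)/def2-SVP in the gas phase was 3.0 kcal/mol too high.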